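`C=C[N:5]=[N+:4]=[N-:6].FC(F)(F)C[C:9]#[CH:7]`

Today we vary one position and nothing else: the group on N5, which you will meet as vinyl, isopropyl, allyl and methoxymethyl. Everything else in the reaction stays put, and you can read the whole change for the vinyl member here: `C=C[N:5]=[N+:4]=[N-:6].FC(F)(F)C[C:9]#[CH:7]>>C=C[n:5]1[n:4][n:6][cH:7][c:9]1CC(F)(F)F`.

Go through that drawing slowly with me. On one side stands the azide `C=C[N:5]=[N+:4]=[N-:6]`, and next to it the alkyne `[CH:7]#[C:9]CC(F)(F)F`. What does the nitrogen chain look like? N5 carries the group, N4 in the middle bears the formal plus charge, and N6 at the end bears the formal minus charge. And the partner? C7 is the terminal alkyne carbon with its hydrogen, while C9 is the inner one, carrying a methylene that leads on to a trifluoromethyl group.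

Which bonds must form? Two of them, N5-C9 and N6-C7. Which bonds break, as drawn? None. Now count the atoms in the product `C=C[n:5]1[n:4][n:6][cH:7][c:9]1CC(F)(F)F`: you find a ring of five, three nitrogens and two carbons. In that ring N5 is bonded to C9. The group on N5 and the methylene on C9 therefore stand on neighbouring ring atoms. Swap the group and the rest of the drawing stays: the same alkyne, the same two new bonds, the same kind of ring.

What differs, then, and how close does it sit to the reacting atoms? Write the four azides under one another and you will see it. In the vinyl member, the carbon on N5 is itself part of a carbon-carbon double bond. The isopropyl member brings `CC(C)[N:5]=[N+:4]=[N-:6]`, where the carbon on N5 carries two methyl groups and one hydrogen. The allyl member brings `C=CC[N:5]=[N+:4]=[N-:6]`, where the carbon on N5 is a methylene and the carbon-carbon double bond begins at the next atom along. The methoxymethyl member brings `COC[N:5]=[N+:4]=[N-:6]`, again with a methylene on N5, this time bonded to an oxygen that carries a methyl group.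

Now sort them, using the drawings alone. In all four, a carbon is bonded to N5, and N5 is itself a reacting atom, one end of the new N5-C9 bond. The allyl and methoxymethyl members pair up: each has a methylene on N5. The vinyl and allyl members pair up in another way: each contains a carbon-carbon double bond, directly on N5 in the one and a methylene away in the other. The isopropyl member has neither feature.

So what do you want to ask? Three things. How high is the barrier in each member? Which other quantity changes from member to member along with it? And how long are the two new bonds at the saddle point?

What follows is electronic energy at ωB97M-V/def2-TZVP on geometries from B3LYP-D3(BJ)/def2-SVP in the gas phase, with each barrier counted from the separated molecules, wherever nothing else is named.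

How high, then, is each barrier? The calculation lines the four members up in rising order of the barrier in electronic energy above the separated molecules at ωB97M-V/def2-TZVP//B3LYP-D3(BJ)/def2-SVP in the gas phase: the allyl member, 18.3 kcal/mol, and the methoxymethyl member, 18.9 kcal/mol, and the isopropyl member, 19.0 kcal/mol, about the same; the vinyl member, 20.2 kcal/mol. How wide is that spread? It comes to a range of 1.9 kcal/mol between the lowest and the highest value of the barrier in electronic energy above the separated molecules at ωB97M-V/def2-TZVP//B3LYP-D3(BJ)/def2-SVP in the gas phase in the series.

Now take the other quantities one at a time, and begin with the energy of the whole reaction, from the two reactants to the ring. What does it do from member to member? In the calculation the members stand in rising order of the reaction energy in electronic energy between the separate, relaxed molecules of the two sides at ωB97M-V/def2-TZVP//B3LYP-D3(BJ)/def2-SVP in the gas phase: the allyl member, -76.4 kcal/mol, and the methoxymethyl member, -76.1 kcal/mol, and the isopropyl member, -75.8 kcal/mol, about the same; the vinyl member, -71.7 kcal/mol. Put the two orders side by side and read them for yourself.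

Next, a charge. The group stands on N5. The atom to ask about is therefore that one.

Bond orders are Wiberg bond orders in the IAO basis and charges are IAO charges, at B3LYP-D3(BJ)/def2-SVP.

What charge does this atom carry at the saddle point? The members come in rising order of the charge on N5 at the transition state: the methoxymethyl member, -0.23 e, and the isopropyl member, -0.22 e, and the allyl member, -0.21 e, about the same; the vinyl member, -0.18 e. And at the other end of the azide's reach, on the terminal alkyne carbon? You meet C7 with a charge of -0.20 e at the transition state of the vinyl member and C7 with a charge of -0.21 e at the transition state of the isopropyl member. Then come C7 with a charge of -0.22 e at the transition state of the allyl member and C7 with a charge of -0.22 e at the transition state of the methoxymethyl member.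

That leaves the bonds themselves. Where on the path does the saddle point lie? The transition state is early in all four members. Take the vinyl drawing again and look at its two new bonds: N5-C9 at the transition state of the vinyl member, 2.22 Å, is longer than N6-C7, 2.12 Å. How do they compare in progress? Here at the transition state of the vinyl member, N6-C7 and N5-C9 are about equally far along. What do you see with the two methyl groups in place? N5-C9 at the transition state of the isopropyl member, 2.20 Å, is longer than N6-C7, 2.16 Å, and N6-C7 and N5-C9 are about equally far along at the transition state of the isopropyl member. Now the allyl drawing: N5-C9 at the transition state of the allyl member, 2.20 Å, is longer than N6-C7, 2.15 Å, and N6-C7 and N5-C9 are about equally far along at the transition state of the allyl member. Turn to the oxygen-bearing group, where the optimised structure has 2.20 Å for N5-C9 and 2.17 Å for N6-C7 at the transition state of the methoxymethyl member, and N6-C7 and N5-C9 are about equally far along at the transition state of the methoxymethyl member.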